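`CC[C:5]1=[CH:6][CH:8]=[CH:2]C1.O=C/[CH:7]=[CH:3]/Cl`

Student: How high is the barrier of this cycloaddition, and how does the number depend on the level at which it is evaluated?

Tutor: Start with the ring of atoms in which the bonds change. At the saddle point the reacting atoms C5, C6, C8, C2, C3 and C7 form a ring of six atoms, in an exo arrangement with the diene s-cis. Four of them come from the diene `CC[C:5]1=[CH:6][CH:8]=[CH:2]C1`, where C5 carries the ethyl group. The other two, C7 and C3, belong to `O=C/[CH:7]=[CH:3]/Cl`; C7 bears the aldehyde group and C3 the chlorine. Two bonds form: C5-C7 is a new bond, and C2-C3 is a new bond as well. Inside the diene, C5-C6 drops to a single bond, C8-C2 drops to a single bond, and C6-C8 rises to a double bond. C7-C3 drops to a single bond. What results is the bicyclic product `CC[C@@]12C=C[C@@H](C1)[C@H](Cl)[C@H]2C=O`.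

So much can be read from the drawn structures. How high is the climb to the saddle point, and how does the answer read at each of the other levels? A convention has to come in here: the level is B3LYP-D3(BJ)/def2-SVP in the gas phase and the energies are given in electronic energy, unless something else is named; a barrier is counted from the separated molecules. The saddle point and the minima on both sides were optimised at that level; every other level is a single point on those structures.

For the geometry's own level the calculation finds a 6.4 kcal/mol barrier in electronic energy above the separated molecules at B3LYP-D3(BJ)/def2-SVP in the gas phase. The product side lies at a reaction energy in electronic energy between the separate, relaxed molecules of the two sides at B3LYP-D3(BJ)/def2-SVP in the gas phase that comes to -26.7 kcal/mol.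

Now the other levels by name, beginning with the same basis set. One single point yields a 17.7 kcal/mol barrier in electronic energy above the separated molecules at B3LYP/def2-SVP//B3LYP-D3(BJ)/def2-SVP in the gas phase. Against the starting level, in electronic energy in the gas phase, the change from B3LYP-D3(BJ)/def2-SVP to B3LYP/def2-SVP//B3LYP-D3(BJ)/def2-SVP raises the barrier, counted from the separated molecules, by 11.3 kcal/mol. Next in that basis set comes a 10.8 kcal/mol barrier in electronic energy above the separated molecules at ωB97X-D/def2-SVP//B3LYP-D3(BJ)/def2-SVP in the gas phase. Here, in electronic energy in the gas phase, the change from B3LYP-D3(BJ)/def2-SVP to ωB97X-D/def2-SVP//B3LYP-D3(BJ)/def2-SVP raises the barrier, counted from the separated molecules, by 4.3 kcal/mol.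

Then the two levels with the other basis set. What do they give for the same climb? The first has a 12.4 kcal/mol barrier in electronic energy above the separated molecules at ωB97X-D/6-311+G(d,p)//B3LYP-D3(BJ)/def2-SVP in the gas phase. For this level, in electronic energy in the gas phase, the change from B3LYP-D3(BJ)/def2-SVP to ωB97X-D/6-311+G(d,p)//B3LYP-D3(BJ)/def2-SVP raises the barrier, counted from the separated molecules, by 6.0 kcal/mol. The remaining single point comes out as a 10.4 kcal/mol barrier in electronic energy above the separated molecules at M06-2X/6-311+G(d,p)//B3LYP-D3(BJ)/def2-SVP in the gas phase. As for its distance from the starting level, in electronic energy in the gas phase, the change from B3LYP-D3(BJ)/def2-SVP to M06-2X/6-311+G(d,p)//B3LYP-D3(BJ)/def2-SVP raises the barrier, counted from the separated molecules, by 3.9 kcal/mol.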